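Which bonds have to be made and broken here? Read them off the drawing: `N#C[C:4]1=[C:3](C=O)[O:5][C:8](=[O:2])[C:6]1=[O:1]>>N#C[C:4]([C:3](C=O)=[O:5])=[C:6]=[O:1].[C-:8]#[O+:2]`. Two bonds break, O5-C8 and C8-C6, and both of them end on C8, which leaves with O2 as carbon monoxide. No bond forms between atoms that were apart. The five-membered ring of C3, C4, C6, C8 and O5 opens, C8-O2 rises to a triple bond, and the rest is reorganisation among the atoms that stay. What happens to them? O5-C3 rises to a double bond. C4-C3 drops to a single bond. C6-C4 rises to a double bond, and C4, C6 and O1 make up the ketene unit. C3 still carries the formyl group, and C4 still carries the cyano group. The step drawn here, read from left to right, is a loss of carbon monoxide from a furan-2,3-dione to an alpha-oxoketene.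

The saddle point and the minima on both sides were optimised at B3LYP-D3(BJ)/def2-SVP; every other level here is a single point on those structures. Two questions are open. How high is the barrier? And how far does the number differ from one level to another? Unless something else is named, an energy here is an electronic energy at B3LYP-D3(BJ)/def2-SVP in the gas phase and a barrier is counted from the reactant at its lowest located minimum. For the saddle point, the optimisation itself yields a 26.7 kcal/mol barrier in electronic energy above the reactant at its lowest located minimum at B3LYP-D3(BJ)/def2-SVP in the gas phase. Keep the basis set and switch the dispersion term off, and you get a 27.2 kcal/mol barrier in electronic energy above the reactant at its lowest located minimum at B3LYP/def2-SVP//B3LYP-D3(BJ)/def2-SVP in the gas phase. Keep the functional and change the basis set, and the calculation gives a 23.0 kcal/mol barrier in electronic energy above the reactant at its lowest located minimum at B3LYP-D3(BJ)/def2-TZVP//B3LYP-D3(BJ)/def2-SVP in the gas phase. Change functional and basis set both, and you arrive at a 27.5 kcal/mol barrier in electronic energy above the reactant at its lowest located minimum at M06-2X/6-31G(d)//B3LYP-D3(BJ)/def2-SVP in the gas phase.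

Now the two ends of the step, the furan-2,3-dione on one side, the alpha-oxoketene and carbon monoxide on the other. The optimisation level has a 15.5 kcal/mol reaction energy in electronic energy between the separate, relaxed molecules of the two sides at B3LYP-D3(BJ)/def2-SVP in the gas phase. With the dispersion term switched off, you get a 12.7 kcal/mol reaction energy in electronic energy between the separate, relaxed molecules of the two sides at B3LYP/def2-SVP//B3LYP-D3(BJ)/def2-SVP in the gas phase. The changed basis set brings an 8.5 kcal/mol reaction energy in electronic energy between the separate, relaxed molecules of the two sides at B3LYP-D3(BJ)/def2-TZVP//B3LYP-D3(BJ)/def2-SVP in the gas phase. The last level of the set has a 13.5 kcal/mol reaction energy in electronic energy between the separate, relaxed molecules of the two sides at M06-2X/6-31G(d)//B3LYP-D3(BJ)/def2-SVP in the gas phase.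

So what does each change do to the barrier? Start with the dispersion term: at B3LYP-D3(BJ)/def2-SVP, in electronic energy, the D3(BJ) dispersion term moves the barrier, counted from the reactant at its lowest located minimum, by 0.5 kcal/mol: the two values count as about the same. Now the basis set: in electronic energy in the gas phase, the change from B3LYP-D3(BJ)/def2-SVP to B3LYP-D3(BJ)/def2-TZVP//B3LYP-D3(BJ)/def2-SVP lowers the barrier, counted from the reactant at its lowest located minimum, by 3.7 kcal/mol. And for the last level of the set, in electronic energy in the gas phase, the change from B3LYP-D3(BJ)/def2-SVP to M06-2X/6-31G(d)//B3LYP-D3(BJ)/def2-SVP moves the barrier, counted from the reactant at its lowest located minimum, by 0.8 kcal/mol: the two values count as about the same.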